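Question: which bonds change in `C[N-:2][N+:3]#[C:9]C(F)(F)F.CO[C:1](C)=[CH2:5]>>CO[C@:1]1(C)[N:2](C)[N:3]=[C:9](C(F)(F)F)[CH2:5]1`, and how high is the barrier of this step?

C9-C5 and N2-C1 have to be made, and both form in the same step. No bond breaks outright: C9-N3 drops from the triple bond drawn to a double bond, and C5-C1 drops to a single bond.

One reactant is a nitrile imine. Its chain of three atoms runs from N2, which carries a methyl group and a formal negative charge, through N3, which carries a formal positive charge, to C9, which carries the trifluoromethyl group. N2 and C9 are the two ends of this chain, and they take up the new bonds. The other reactant is an enol ether, with a double bond between C5, a methylene end, and C1, which carries a methoxy group and a methyl group. The product as drawn pairs the ends in one way: the methylene end C5 joins C9, and C1 joins N2.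

The step passes through one saddle point, at which the reacting atoms form a ring of five atoms.

The nitrile imine brings three atoms and the enol ether two, so the product ring has five atoms: C1, N2, N3, C9 and C5. In that ring N3 and C9 share a double bond, N2 is a neutral nitrogen with its methyl group, and C5 is a methylene group. C1 is now a saturated carbon bonded to N2, C5, the methoxy oxygen and the methyl group. These four neighbours differ, so C1 is a stereocentre, and the formal charges on N2 and N3 have gone.

No structure was relaxed in a solvent: each number there rests on single points at the gas-phase geometries and is set against the gas phase; energies are electronic, at B3LYP-D3(BJ)/def2-SVP, the barrier counted from the complex of the two partners; 0.5 kcal/mol or less counts as about the same. The calculation assigns this step a barrier of 8.4 kcal/mol in the gas phase. Acetonitrile raises the barrier by 0.2 kcal/mol in the conductor-like model and raises it by 0.2 kcal/mol in SMD: both count as about the same as in the gas phase. Toluene raises the barrier by 0.1 kcal/mol in the conductor-like model and raises it by 0.1 kcal/mol in SMD: both count as about the same as in the gas phase. Between the two solvents in the conductor-like model the barrier differs by 0.1 kcal/mol, which counts as about the same. By charge is meant the IAO charge. The labelled atoms are N2, N3 and C9 of the nitrile imine and C1 and C5 of the enol ether; at them C9-C5 and N2-C1 form, C9-N3 drops to a double bond and C5-C1 drops to a single bond. At the transition state the labelled atoms bear about as much charge, signs aside, as at the reactant end of the path. Of every 100 steps computed alike whose labelled atoms bear about as much charge, signs aside, at the transition state, acetonitrile in the conductor-like model lowers the barrier in 51, leaves it about the same in 33 and raises it in 16: this step is one of the 33 with about the same barrier; in SMD acetonitrile leaves this step's barrier about the same.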